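`CC(C)(C)/[C:3](C)=[S+:6]/[O-:8].CC(=O)[C:7]#[CH:1]`

A tert-butyl group and a methyl group sit on C3, and an acetyl group sits on C7, in `CC(C)(C)/[C:3](C)=[S+:6]/[O-:8].CC(=O)[C:7]#[CH:1]>>CC(=O)[C:7]1=[CH:1][O:8][S:6][C@@:3]1(C)C(C)(C)C`. As drawn, from left to right, this step is a 1,3-dipolar cycloaddition of a sulfine (a thiocarbonyl oxide) to an alkyne.

What is each molecule? The reacting part of the sulfine is the chain C3, S6, O8. C3 is double-bonded to S6 and carries no hydrogen. S6 bears a formal positive charge, and O8, singly bonded to S6, bears a formal negative charge. The alkyne is a four-carbon ketone. Its triple bond joins C7 and C1: C7 bears the acetyl group, and C1 bears one hydrogen.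

Which atoms become bonded? The two ends of the sulfine chain, C3 and O8, bond to the two ends of the triple bond. C3-C7 forms and joins the carbon with the tert-butyl group to the carbon with the acetyl group. O8-C1 forms and joins the negatively charged oxygen to the carbon with the hydrogen. Two bonds form in this step.

What becomes of the bonds already present? C3-S6 drops to a single bond. C7-C1 drops to a double bond. S6-O8 is drawn as a single bond on both sides of the arrow, and the formal charges on S6 and O8 are absent from the product.

What is new in the product? It has an uncharged five-membered ring of C3, C7, C1, O8 and S6. C3 now bears four different groups, the methyl group, the tert-butyl group, S6 and C7, and is drawn as a stereocentre of one configuration. C1 now bears O8 beside its hydrogen, and S6 stands between C3 and O8.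

In this class two molecules meet at the saddle point; level, geometries and harmonic frequencies: B3LYP-D3(BJ)/def2-SVP; ideal gases, 298.15 K, 1 atm each; barriers count from the separated molecules. From electronic to Gibbs free energy a barrier adds three changes: zero-point energy, thermal enthalpy, and entropy times minus the temperature. 4.8 kcal/mol in electronic energy, 20.3 kcal/mol in free energy: a correction of +15.5 kcal/mol. By itself the entropy term is +15.0 kcal/mol: two molecules that moved freely are one unit at the saddle point, and that motion is now vibration. 615 reactions counted for the class: a median correction of +13.8 kcal/mol, four in five between +12.6 kcal/mol and +15.3 kcal/mol; here it lies over that range. Among these reactions a correction of +13.8 kcal/mol brought the electronic barrier to the one in free energy, within a margin of 1.5 kcal/mol, in at least four cases in five. Here: 4.8 kcal/mol plus 13.8 kcal/mol makes 18.6 kcal/mol, against 20.3 kcal/mol computed: 1.7 kcal/mol apart, outside the margin. Oxidised sulfur needs a larger basis than def2-SVP. B3LYP-D3(BJ)/def2-SVP puts this step's electronic barrier too low: on the same geometries ωB97M-V/def2-TZVP gives 19.2 kcal/mol.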